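`C[C:6]1(C)[S:3][CH:2]=[CH:7][CH:8]=[C:9]1c1cccc([N+](=O)[O-])c1`

Reacting atoms first, read off the drawing: C6 is the saturated ring carbon and bears two methyl groups, and its neighbour C9 bears a nitrophenyl group, with the nitro group meta to the link. The step as drawn: `C[C:6]1(C)[S:3][CH:2]=[CH:7][CH:8]=[C:9]1c1cccc([N+](=O)[O-])c1>>C[C:6](C)=[C:9](c1cccc([N+](=O)[O-])c1)/[CH:8]=[CH:7]\[CH:2]=[S:3]`. The step drawn here, read from left to right, is a six-electron ring opening of a 2H-thiopyran, in which the bond from sulfur to the saturated ring carbon breaks, to an open-chain thiocarbonyl compound with a cis middle double bond. Going round the reactant ring, there are six atoms: S3, C2, C7, C8, C9, C6, then back to S3. C2, C7 and C8 carry one hydrogen each, C9 carries none, and S3 has two neighbours, C2 and C6. The two ring double bonds are C7-C2 and C9-C8. S3-C6 breaks, and no new pair of atoms gets bonded. The other changes lie along the chain: S3-C2 rises to a double bond, C7-C2 drops to a single bond, C8-C7 rises to a double bond, C9-C8 drops to a single bond, and C6-C9 rises to a double bond. New in the product: S3 is a terminal thiocarbonyl sulfur, C2 is a thioaldehyde carbon bearing one hydrogen, and C6 is an alkene carbon bearing two methyl groups, double-bonded to C9 with its nitrophenyl group. Both barriers count from the reactant at its lowest located minimum, at B3LYP-D3(BJ)/def2-SVP in the gas phase, with geometries and harmonic frequencies of that level; in this class one molecule passes through the saddle point. No vibration is ever at rest; what all of them keep at absolute zero is the zero-point energy, and its change enters the barrier. With zero-point energy the barrier of this step reads 21.4 kcal/mol, in electronic energy 22.7 kcal/mol: they differ by the correction, -1.3 kcal/mol. 53 of this class's steps give a median correction of -1.4 kcal/mol; their middle four fifths span -1.5 kcal/mol to -1.2 kcal/mol; the step told here lies inside that range. With only the electronic barrier of a further step in hand: take off 1.4 kcal/mol, keep 0.2 kcal/mol as margin; at least four of five counted steps lay inside. Applied here the rule yields 21.3 kcal/mol, the calculation 21.4 kcal/mol; that leaves 0.1 kcal/mol, which is inside the margin. With the geometries unchanged, a better level, ωB97M-V/def2-TZVP, gives this step an electronic barrier of 30.6 kcal/mol.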